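Start with what you can read at the reacting atoms in `CC(=O)/[CH:8]=[N+:4](/C)[O-:6].COC[C:2]#[N:7]>>COC[C:2]1=[N:7][C@@H:8](C(C)=O)[N:4](C)[O:6]1`. As drawn, from left to right, this step is a 1,3-dipolar cycloaddition of a nitrone to a nitrile. On the left you have the nitrone: C8 carries an acetyl group and one hydrogen and is double-bonded to N4, which bears a methyl group and a formal plus charge. N4 is singly bonded to O6, and O6 has the formal minus charge. What is its partner? It is the nitrile, in which C2 is triple-bonded to N7 and bears a methoxymethyl group, while N7 has no other neighbour. And on the right? You see one molecule, drawn without formal charges, with a five-membered ring of C2, N7, C8, N4 and O6. Which bonds are new? C8-N7 forms, joining the nitrone's carbon to the nitrile's nitrogen, and O6-C2 forms, joining the nitrone's oxygen to the nitrile's carbon. Which are gone? No atom leaves its partner; what goes, as drawn, is one bond of each multiple bond. C8-N4 drops to a single bond, and N7-C2, triple on the left, is a double bond in the ring. C8 now has four different neighbours, and the drawing gives it a defined configuration. Both levels are run on one set of geometries, from B3LYP-D3(BJ)/def2-SVP; the comparison is of electronic energies in the gas phase; a reaction energy is the difference between the separate, relaxed molecules of the two sides. This step's reaction energy is -23.0 kcal/mol at B3LYP-D3(BJ)/def2-SVP and -16.4 kcal/mol at B3LYP-D3(BJ)/def2-TZVP; that is a shift of +6.6 kcal/mol. Over 67 counted steps of this class, the shift has its median at +7.3 kcal/mol; +6.0 kcal/mol to +8.2 kcal/mol holds eight of ten; this step is among those counted and lies inside that span. For a further step of this class, its reaction energy at B3LYP-D3(BJ)/def2-SVP plus 7.3 kcal/mol stands for the one at B3LYP-D3(BJ)/def2-TZVP, usually to within 1.3 kcal/mol (how far that span reaches from its median); what the margin covers is the shift's spread among the counted steps, not the error of either level. Worked on this step, -23.0 kcal/mol plus 7.3 kcal/mol makes -15.7 kcal/mol, against -16.4 kcal/mol at B3LYP-D3(BJ)/def2-TZVP, a gap of 0.7 kcal/mol, inside the margin.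

How often such an estimate holds was counted on some computed cases of the class; for further cases it may hold less often.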